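Here is what I look at on the drawing. The starting material is `C[C:8]#[N+:2][N-:5][C:6](=[C:9](C)[CH3:1])c1ccccc1F`. C8 carries a methyl group and is drawn with a triple bond to N2, which has the formal plus charge. N5, next in the chain, has the formal minus charge and is joined to C6. C6 carries a phenyl ring with a fluorine on the ring carbon next to the point of attachment, and it is double-bonded to C9. C9 carries two methyl groups. One of them is C1, and H1 is one of its hydrogens. Counting along the chain from C1 through C9, C6, N5 and N2 to C8 gives six atoms.

The whole change as drawn is `C[C:8]#[N+:2][N-:5][C:6](c1ccccc1F)=[C:9](C)[CH3:1]>>C/[CH:8]=[N:2]/[N:5]=[C:6](/c1ccccc1F)[C:9](C)=[CH2:1]`. H1-C8 forms and H1-C1 breaks. C1-C9 rises to a double bond, C6-N5 rises to a double bond, and C9-C6 drops to a single bond. N2-C8 is drawn triple on the left and double on the right, and the formal charges are gone on the right. On the right, C8 carries the former H1 beside its methyl group, and C9 carries a methylene end, C1, and one methyl group. The step drawn here, read from left to right, is a [1,6] shift of hydrogen from a methyl group, cis to the dipole on the far carbon of the vinyl group, to the nitrile carbon of an N-vinyl nitrile imine, giving an azine. This shift is one of two rival steps of this nitrile imine, and this calculation does not show it to beat the other, ring closure to a 4H-pyrazole.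

A note for reading on: energies are given in electronic energy at B3LYP-D3(BJ)/def2-SVP in the gas phase and a barrier is counted from the minimum at the reactant end of the path, unless something else is named. In the same way, bond orders are Wiberg bond orders in the IAO basis and charges are IAO charges. Now watch H1 and its two carbons, C1 and C8. In the calculation, once 25% of the stretch of the path in which the bonds change lies behind, the electronic energy at B3LYP-D3(BJ)/def2-SVP in the gas phase has come to 12.5 kcal/mol above the minimum at the reactant end of the path; H1-C8 measures 1.76 Å (bond order 0.11), H1-C1 measures 1.13 Å (0.82).

Where does the transition state lie? The transition state is reached at 51% of the stretch of the path in which the bonds change. What do H1-C1 and H1-C8 look like there? Once 51% of the stretch of the path in which the bonds change lies behind, the electronic energy at B3LYP-D3(BJ)/def2-SVP in the gas phase has come to 18.0 kcal/mol above the minimum at the reactant end of the path; H1-C8 measures 1.40 Å (bond order 0.40), H1-C1 measures 1.32 Å (0.52). How high is the climb to that point? The calculation finds an 18.0 kcal/mol barrier at B3LYP-D3(BJ)/def2-SVP in the gas phase, in electronic energy, above the minimum at the reactant end of the path. Beside it stands a 21.6 kcal/mol barrier at ωB97M-V/def2-TZVP//B3LYP-D3(BJ)/def2-SVP in the gas phase, in electronic energy, above the minimum at the reactant end of the path. Is this transition state early or late? Early or late is judged here by the bond orders: on average the two forming and breaking bonds have come 44% of their way at the transition state (early under 40%, late over 60%), which makes it central; the place on the way, in per cent of the stretch, is a second measure. The path runs in one stage.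

The path goes on past the top, and the atoms to watch stay H1, C1 and C8. Next, once 98% of the stretch of the path in which the bonds change lies behind, the electronic energy at B3LYP-D3(BJ)/def2-SVP in the gas phase has come to 1.5 kcal/mol above the minimum at the reactant end of the path; H1-C8 measures 1.10 Å (bond order 0.87), H1-C1 measures 2.01 Å (0.04). Still, at 98% of that stretch the path is not yet at its end: the energy there lies 24.3 kcal/mol above the minimum at the product end of the path. The step carries a -22.8 kcal/mol reaction energy at B3LYP-D3(BJ)/def2-SVP in the gas phase, in electronic energy, between the minima at the two ends of the path.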